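`c1ccc(Cc2cccc[n:3]2)cc1.[CH2:9]1[O:7][O:4]1`

The ring nitrogen N3 of the pyridine `c1ccc(Cc2ccccn2)cc1` has a benzyl group on the adjacent ring carbon and no group of its own. The partner `[CH2:9]1[O:7][O:4]1` is a three-membered ring of one carbon and two oxygens. Its oxygen O7 is bonded to O4 and to C9, and C9 is bonded to O4 as well. The whole step as drawn is `c1ccc(Cc2cccc[n:3]2)cc1.[CH2:9]1[O:7][O:4]1>>c1ccc(Cc2cccc[n+:3]2[O-:7])cc1.[CH2:9]=[O:4]`. As drawn, from left to right, this step is an oxidation of a pyridine at nitrogen to its N-oxide by a dioxirane. The new bond is N3-O7, O7-O4 breaks and O7-C9 breaks. O4-C9 rises to a double bond, and the product carries a formal positive charge on N3 and a formal negative charge on O7.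

The forecaster reasoned that the weak peroxide bond would make the ring a highly reactive electrophilic oxygen donor. It judged the nitrogen lone pair a good nucleophile for this purpose. It thought that the benzyl group would help the barrier slightly in one way and hinder it in another, and that the two effects would roughly cancel. The forecaster pictured an early polar transition state and inferred its barrier from that picture. For the reaction energy the forecaster argued that a weak single bond between two oxygens would give way to a strong carbon-oxygen double bond. It expected a strongly negative value from that exchange, from the opening of the ring and from the new bond of the N-oxide.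

Unless the sentence names something else, read every energy as electronic energy at ωB97M-V/def2-TZVP on geometries from B3LYP-D3(BJ)/def2-SVP in the gas phase and every barrier as measured from the separated molecules. The calculation finds a barrier of 16.8 kcal/mol at ωB97M-V/def2-TZVP//B3LYP-D3(BJ)/def2-SVP in the gas phase, in electronic energy, above the separated molecules for this step. The blind forecast of 12.0 kcal/mol for the barrier in electronic energy above the separated molecules at ωB97M-V/def2-TZVP//B3LYP-D3(BJ)/def2-SVP in the gas phase lies 4.8 kcal/mol under the calculated value.

The next kind of energy brings in the zero-point term, and the count stands at a barrier of 17.4 kcal/mol at ωB97M-V/def2-TZVP//B3LYP-D3(BJ)/def2-SVP in the gas phase, in electronic energy with zero-point energy, above the separated molecules. Enthalpy gives a barrier of 17.1 kcal/mol at ωB97M-V/def2-TZVP//B3LYP-D3(BJ)/def2-SVP in the gas phase, in enthalpy, above the separated molecules. The free energy of activation is the difference in Gibbs free energy between the saddle point and the starting molecules in their standard state. Here the climb comes to a barrier of 29.6 kcal/mol at ωB97M-V/def2-TZVP//B3LYP-D3(BJ)/def2-SVP in the gas phase, in free energy (harmonic, 1 atm), above the separated molecules. Treating the low modes separately gives a barrier of 29.7 kcal/mol at ωB97M-V/def2-TZVP//B3LYP-D3(BJ)/def2-SVP in the gas phase, in free energy (low modes after Grimme, 1 atm), above the separated molecules. A change of standard state brings a barrier of 27.7 kcal/mol at ωB97M-V/def2-TZVP//B3LYP-D3(BJ)/def2-SVP in the gas phase, in free energy (harmonic, 1 M), above the separated molecules. The last variant of this kind is a barrier of 27.8 kcal/mol at ωB97M-V/def2-TZVP//B3LYP-D3(BJ)/def2-SVP in the gas phase, in free energy (low modes after Grimme, 1 M), above the separated molecules.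

The reactant end of the path holds the complex of the two partners, and this minimum is a starting point of its own. Counted from there, the saddle point stands at a barrier of 23.0 kcal/mol at ωB97M-V/def2-TZVP//B3LYP-D3(BJ)/def2-SVP in the gas phase, in electronic energy, above the complex of the two partners. Enthalpy from this zero gives a barrier of 21.8 kcal/mol at ωB97M-V/def2-TZVP//B3LYP-D3(BJ)/def2-SVP in the gas phase, in enthalpy, above the complex of the two partners. The free-energy count from the same zero is a barrier of 25.1 kcal/mol at ωB97M-V/def2-TZVP//B3LYP-D3(BJ)/def2-SVP in the gas phase, in free energy (harmonic, 1 atm), above the complex of the two partners. The distance between the two zeros has a value of its own. Counted from the complex of the two partners the barrier in electronic energy at B3LYP-D3(BJ)/def2-SVP in the gas phase is 8.5 kcal/mol higher than counted from the separated molecules. The depth of the complex is no sharp number here: in a double-zeta basis close partners borrow each other's basis functions, and that lowers both the complex and the transition state by a few kcal/mol against the separated molecules.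

Where the step leads comes last. The step has a -28.6 kcal/mol reaction energy at ωB97M-V/def2-TZVP//B3LYP-D3(BJ)/def2-SVP in the gas phase, in electronic energy, between the minima at the two ends of the path. It also has a -35.4 kcal/mol reaction energy at B3LYP-D3(BJ)/def2-SVP in the gas phase, in electronic energy, between the minima at the two ends of the path. The calculation adds a -28.9 kcal/mol reaction energy at ωB97M-V/def2-TZVP//B3LYP-D3(BJ)/def2-SVP in the gas phase, in electronic energy, between the separate, relaxed molecules of the two sides. The blind forecast of -65.0 kcal/mol for the reaction energy in electronic energy between the separate, relaxed molecules of the two sides at ωB97M-V/def2-TZVP//B3LYP-D3(BJ)/def2-SVP in the gas phase lies 36.1 kcal/mol under the calculated value.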